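One bond has to be made and one has to be broken in `C/[CH:2]=[CH:7]/[CH2:3][O:8]/[CH:5]=[CH:6]\c1ccc(C#N)cc1>>C[C@@H:2]([CH:7]=[CH2:3])[C@H:6](c1ccc(C#N)cc1)[CH:5]=[O:8]`: C6-C2 forms and O8-C3 breaks. The reactant holds a chain of six atoms, C2, C7, C3, O8, C5 and C6, with a double bond at each end and the oxygen in the middle. C2 carries the methyl group, and C6 carries the benzene ring with its cyano group, so the new bond joins the two substituted ends of the chain. The drawn product then requires further changes along the chain: C5-O8 rises to a double bond and C6-C5 drops to a single bond, giving the aldehyde, while C3-C7 rises to a double bond and C7-C2 drops to a single bond, giving the terminal vinyl group.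

The step drawn here, read from left to right, is a Claisen-type [3,3]-sigmatropic rearrangement of an allyl vinyl or allyl aryl ether, sulfide or amine.

The saddle point and the minima on both sides were optimised at B3LYP-D3(BJ)/def2-SVP, and each other level here is a single point on those geometries. At the saddle point the reacting atoms form a ring of six atoms, a chair. How high is the barrier at the level of the geometries, what value does each single-point level assign to it, and how far apart do these values lie?

For all that comes next, unless the sentence names something else, read every energy as electronic energy at B3LYP-D3(BJ)/def2-SVP in the gas phase and every barrier as measured from the reactant at its lowest located minimum. On the optimised structures the calculation finds a barrier of 23.9 kcal/mol in electronic energy above the reactant at its lowest located minimum at B3LYP-D3(BJ)/def2-SVP in the gas phase. The first single point yields a barrier of 27.9 kcal/mol in electronic energy above the reactant at its lowest located minimum at PBE0-D3(BJ)/def2-SVP//B3LYP-D3(BJ)/def2-SVP in the gas phase. The second single point yields a barrier of 28.9 kcal/mol in electronic energy above the reactant at its lowest located minimum at ωB97X-D/6-311+G(d,p)//B3LYP-D3(BJ)/def2-SVP in the gas phase.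

Now the other end of the path, where the aldehyde and the vinyl group are in place. The step comes out with a -8.3 kcal/mol reaction energy in electronic energy between the reactant and the product, each at its lowest located minimum at B3LYP-D3(BJ)/def2-SVP in the gas phase. From the first single point comes a -9.3 kcal/mol reaction energy in electronic energy between the reactant and the product, each at its lowest located minimum at PBE0-D3(BJ)/def2-SVP//B3LYP-D3(BJ)/def2-SVP in the gas phase. From the second comes a -13.2 kcal/mol reaction energy in electronic energy between the reactant and the product, each at its lowest located minimum at ωB97X-D/6-311+G(d,p)//B3LYP-D3(BJ)/def2-SVP in the gas phase.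

Back at the saddle point, the barriers can now be set against the level of the geometries, in the same order. For the first single point, going from B3LYP-D3(BJ)/def2-SVP to PBE0-D3(BJ)/def2-SVP//B3LYP-D3(BJ)/def2-SVP, in electronic energy in the gas phase, raises the barrier, counted from the reactant at its lowest located minimum, by 4.0 kcal/mol. For the second, going from B3LYP-D3(BJ)/def2-SVP to ωB97X-D/6-311+G(d,p)//B3LYP-D3(BJ)/def2-SVP, in electronic energy in the gas phase, raises the barrier, counted from the reactant at its lowest located minimum, by 5.0 kcal/mol.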